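`C[Si](C)(C)[C:2]1=[CH:4][CH2:1][CH2:9]1`

A trimethylsilyl group sits on C2, one of the two alkene carbons of the ring, and C2 carries no hydrogen. Its partner in the double bond, C4, carries one hydrogen. C1, bonded to C4, and C9, bonded to C2, are both methylene carbons with two hydrogens each, and they are bonded to each other. The reaction as drawn: `C[Si](C)(C)[C:2]1=[CH:4][CH2:1][CH2:9]1>>C[Si](C)(C)[C:2]([CH:4]=[CH2:1])=[CH2:9]`. The step drawn here, read from left to right, is an electrocyclic ring opening of a cyclobutene.

The reactant `C[Si](C)(C)[C:2]1=[CH:4][CH2:1][CH2:9]1` is a cyclobutene. Its ring runs C2, C4, C1, C9 and back to C2, a four-membered ring of carbons with the trimethylsilyl group as its one substituent. The silicon is therefore attached directly to an atom that takes part in the change, and C2 appears in two of the bonds that change.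

The one bond that is lost is the ring bond between the two methylene carbons: C1-C9 breaks, and the ring is open. C1-C4 rises to a double bond. C2-C9 rises to a double bond. C4-C2 drops to a single bond. No bond forms between atoms that were unbonded in the reactant. No hydrogen moves, and the trimethylsilyl group stays where it was.

What is new in `[CH2:1]=[CH:4][C:2](=[CH2:9])[Si](C)(C)C` is an open chain of four carbons, C9, C2, C4, C1, with two double bonds joined by the single bond C4-C2: a diene. C9 and C1 are now methylene ends, and C2 bears the trimethylsilyl group on an inner position of the chain.

On geometries from B3LYP-D3(BJ)/def2-SVP throughout: electronic energies in the gas phase, with barriers from the reactant at its lowest located minimum. The barrier of this step: 36.3 kcal/mol at B3LYP/def2-SVP; 35.5 kcal/mol at B3LYP-D3(BJ)/def2-SVP; the move, -0.8 kcal/mol. Eight of ten of the 208 steps of its class computed alike show a move between -1.0 kcal/mol and +0.1 kcal/mol, with a median of -0.7 kcal/mol: this step lies inside that span. For a next step of this class computed alike: add the class's median to the barrier at B3LYP/def2-SVP and allow for 0.8 kcal/mol: so near the sum came to the barrier at B3LYP-D3(BJ)/def2-SVP in eight of ten or more of these steps. For this step the sum is 35.6 kcal/mol and the barrier at B3LYP-D3(BJ)/def2-SVP 35.5 kcal/mol: 0.1 kcal/mol apart, within the allowance.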